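Notes for later, structures first: `O=[N+]([O-])/[CH:4]=[CH:3]/[CH:9]=[CH2:6].CC(=O)OC[CH:1]=[O:7]>>CC(=O)OC[C@H:1]1[CH2:6][CH:9]=[CH:3][C@@H:4]([N+](=O)[O-])[O:7]1` and `O=[N+]([O-])/[CH:4]=[CH:3]/[CH:9]=[CH2:6].FC(F)[CH:1]=[O:7]>>O=[N+]([O-])[C@@H:4]1[CH:3]=[CH:9][CH2:6][C@H:1](C(F)F)[O:7]1`.

The two reactions shown share their class: either one, taken from left to right as drawn, is a hetero-Diels-Alder reaction of a diene with a heterodienophile.

Same in both: the diene on the left-hand side, a four-carbon chain running C6, C9, C3, C4, with a nitro group on C4. Its partner on the left-hand side is an aldehyde, with C1 doubly bonded to O7. The right-hand side of each reaction is one molecule, a six-membered ring of O7, C1, C6, C9, C3 and C4. Both right-hand sides have two bonds that the left-hand sides lack: C6-C1 forms, and C4-O7 forms. No pair of bonded atoms is parted. C1-O7 drops to a single bond, C6-C9 drops to a single bond, C3-C4 drops to a single bond, and C9-C3 rises to a double bond. The one group that is changed is the substituent on C1: an acetoxymethyl group in the acetoxymethyl member, a difluoromethyl group in the difluoromethyl member. On the left-hand side it sits on the aldehyde carbon, directly on an atom whose bonds change. On the right-hand side it sits on that same atom, now a ring carbon bonded to O7 and C6.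

Lower means more negative or less positive, and a lower member is named only where the two differ by more than 1.0 kcal/mol; gas phase and electronic energy are common to the four reaction energies; reactants and products keep the structures optimised at B3LYP-D3(BJ)/def2-SVP, at whichever level their energy is computed; for both members the reaction energy is taken between the separate, relaxed molecules of the two sides, right-hand side less left-hand side.

For the reaction energy at B3LYP/def2-SVP the calculation returns -22.2 kcal/mol for the acetoxymethyl member and -28.3 kcal/mol for the difluoromethyl member; the two differ by 6.1 kcal/mol, with the difluoromethyl member the lower.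

The acetoxymethyl member's reaction energy at B3LYP-D3(BJ)/def2-SVP amounts to -31.7 kcal/mol, the difluoromethyl member's to -35.9 kcal/mol; the difference comes to 4.2 kcal/mol, and the lower value belongs to the difluoromethyl member.

The difference, the difluoromethyl member's reaction energy less the acetoxymethyl member's, is what a formal exchange would cost or give: the difluoromethyl member's reaction forwards together with the acetoxymethyl member's backwards.

Putting B3LYP-D3(BJ)/def2-SVP in place of B3LYP/def2-SVP shifts the acetoxymethyl member's reaction energy by -9.5 kcal/mol and the difluoromethyl member's by -7.6 kcal/mol: the difference goes from -6.1 kcal/mol to -4.2 kcal/mol, a change of 1.9 kcal/mol.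

For this class the count runs over 1,499 pairs, which draw on 1,358 reactions: this change of level shifts a reaction energy by 6.8 kcal/mol and the difference within a pair by 0.4 kcal/mol, median sizes; in eight pairs out of ten the difference changes by at most 1.3 kcal/mol; a lower member is named at B3LYP/def2-SVP in 1,148 pairs; at B3LYP-D3(BJ)/def2-SVP that member stays lower in 1,013, gives way in 6, and the call is too close in 129; this pair is one of the pairs counted for the class.

If a pair is a new one of this class, the difference at B3LYP/def2-SVP serves as the estimate at B3LYP-D3(BJ)/def2-SVP, to within 1.3 kcal/mol eight times out of ten; the lower member stays the lower in 1,013 of 1,148 pairs that can be ranked; one reaction energy alone shifts by 6.8 kcal/mol in the median, at least double the 0.4 kcal/mol of a difference; the counts compare one setting with the other and give no verdict on either level.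

Carried over unchanged, this pair's difference would be off by 1.9 kcal/mol, outside the 1.3 kcal/mol allowed; and the difluoromethyl member keeps the lower reaction energy from B3LYP/def2-SVP to B3LYP-D3(BJ)/def2-SVP.

How often such an estimate holds was counted on some computed cases of the class; for further cases it may hold less often.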